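The forecaster pictured one coupled event on looking at `N[O:5][C:4](=[O:6])[C:1](N)=O>>[O+:6]#[C-:4].N[O:5][C:1](N)=O`. As drawn, C4 is joined to C1, to O5 and to O6, while C1 also bears an amino group and a carbonyl oxygen, and O5 bears a further amino group. The products are carbon monoxide, `[C-:4]#[O+:6]`, which holds C4 and O6, and `N[O:5][C:1](N)=O`, in which O5 is bound to C1. C1-O5 forms, while C4-C1 and C4-O5 break.

The forecaster expected O5 to swing toward C1 and to bridge the two carbons in a three-membered arrangement. It reasoned that C4-C1 would stretch until it snapped, and it expected C4-O5 to lengthen in the same event. The forecaster argued that the cost would come from two sides. The migrating oxygen should partly detach from a carbon on its way to carbon monoxide, and C1 should accept that oxygen with limited help from its own amino group. The forecaster also expected the amino group on O5 to do little for an oxygen bridging two carbons. It reasoned that the bridged geometry and the loss of the bond between two carbonyl carbons would set the barrier. The forecaster pictured C1-O5 as still long at the saddle point and expected C4-O5 to be already stretched. It judged that bond making and bond breaking would be balanced, and it concluded that the transition state would be central.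

This discussion treats one step only, and the calculation can be taken item by item, beginning with the distances. The two bonds that break start from a C4-O5 distance of 1.38 Å at the reactant end of the path and a C4-C1 distance of 1.57 Å. In the optimised saddle point, the carbon-carbon bond stands at a C4-C1 distance of 1.64 Å at the transition state. The new bond between C1 and O5 ends the path with a C1-O5 distance of 1.39 Å at the product end of the path, and the saddle point has a C1-O5 distance of 1.81 Å at the transition state. The forecast of 1.85 Å for C1-O5 is 0.04 Å longer than the calculated value and counts as a hit. For the bond that O5 leaves, the saddle point has a C4-O5 distance of 2.02 Å. The forecast of 1.70 Å for C4-O5 is 0.32 Å shorter than the calculated value.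

Bond orders are Wiberg bond orders in the IAO basis and charges are IAO charges, at B3LYP-D3(BJ)/def2-SVP. The saddle point carries a C1-O5 bond order of 0.39 at the transition state, a C4-O5 bond order of 0.31 and a C4-C1 bond order of 0.69. Between the atoms bound for carbon monoxide, the same structure has a C4-O6 bond order of 2.29. Of the two bonds that break, the bond order of C4-O5 at the transition state, 0.31, is smaller than that of C4-C1, 0.69. Measured between the two ends of the path, C4-O5 has made 70% of its change in bond order at the transition state, C1-O5 has made 39% of its change in bond order, and C4-C1 has made 20% of its change in bond order. The three forming and breaking bonds have made 43% of their change in bond order on average. The blind forecast that the transition state would be central holds: the transition state is central. At the transition state, C1-O5 is less advanced than C4-O5, and at the transition state, C4-C1 is less advanced than C4-O5. The path has a single stage, and the motion across the saddle point appears as a single imaginary frequency of 505i cm-1.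

The charges on the three atoms at the centre of the event complete the geometry. On the migrating oxygen the charge runs from -0.27 e on O5 at the reactant end of the path to -0.42 e on O5 at the transition state. On the carbon receiving it the values are 0.37 e on C1 at the reactant end of the path and 0.51 e on C1 at the transition state. The carbon bound for carbon monoxide has 0.46 e on C4 at the reactant end of the path and 0.39 e on C4 at the transition state.

The energies remain. The level is M06-2X/def2-TZVP//B3LYP-D3(BJ)/def2-SVP in the gas phase and the energies are given in electronic energy, unless something else is named; a barrier is counted from the minimum at the reactant end of the path. The step as a whole carries a -6.6 kcal/mol reaction energy in electronic energy between the minima at the two ends of the path at M06-2X/def2-TZVP//B3LYP-D3(BJ)/def2-SVP in the gas phase. For the climb to the saddle point, on the geometries optimised at B3LYP-D3(BJ)/def2-SVP, the saddle point's and those of the minima on both sides, the barrier in electronic energy above the minimum at the reactant end of the path in the gas phase comes to 56.7 kcal/mol at B3LYP-D3(BJ)/def2-SVP, 54.9 kcal/mol at ωB97M-V/def2-TZVP and 56.5 kcal/mol at M06-2X/def2-TZVP. The blind forecast of 58.0 kcal/mol for the barrier in electronic energy above the minimum at the reactant end of the path at M06-2X/def2-TZVP//B3LYP-D3(BJ)/def2-SVP in the gas phase lies 1.5 kcal/mol over the calculated value and counts as a hit.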